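`C[C:1]([CH3:7])=[C:8](C)[CH-:9][N+:3]#[C:10]C#N>>C[C:1](=[CH2:7])/[C:8](C)=[CH:9]\[N:3]=[CH:10]\C#N`

`C[C:1]([CH3:7])=[C:8](C)[CH-:9][N+:3]#[C:10]c1ccc(F)cc1>>C[C:1](=[CH2:7])/[C:8](C)=[CH:9]\[N:3]=[CH:10]\c1ccc(F)cc1`

Taken from left to right as drawn, each of the two reactions is a [1,6] shift of hydrogen from a methyl group, cis to the dipole on the far carbon of the vinyl group, to the nitrile carbon of a C-vinyl nitrile ylide, giving a 2-azatriene.

The two reactions differ in one group, the group on C10: the cyano member has a cyano group there, and the 4-fluorophenyl member has a 4-fluorophenyl group, bonded to C10 through a ring carbon. On the left-hand side of each reaction stands the nitrile ylide. N3 bears a formal positive charge and is triply bonded to C10, C9 bears a formal negative charge, C8 is doubly bonded to C1, and C7 is a methyl carbon on C1 that holds H7. On the right-hand side stands the neutral azatriene, in which C7 is a terminal methylene carbon and C10 holds the former H7. The changes are the same in both members. The right-hand side has the bond H7-C10, which the left-hand side lacks, and the bond H7-C7 is gone. C7-C1 rises to a double bond, C1-C8 drops to a single bond, and C8-C9 rises to a double bond. The carbon-nitrogen triple bond of the left-hand side is a carbon-nitrogen double bond on the right-hand side, and both formal charges are gone. On each side the changed group stands directly on C10, an atom whose bonds change: on the left-hand side at the end of the triple bond, and on the right-hand side beside H7. The fluorine of the 4-fluorophenyl member stands further off, on the ring carbon opposite the one bonded to C10.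

The four reaction energies are computed at B3LYP-D3(BJ)/def2-SVP for the gas phase; both reaction energies are defined alike: the difference between the reactant and the product, each at its lowest located minimum, with the left-hand side subtracted; a difference of 1.0 kcal/mol or less is too close to call; above that, the lower reaction energy is the more negative or less positive one; the same structures, optimised at B3LYP-D3(BJ)/def2-SVP, are used for both kinds of energy, and the harmonic frequencies come from that level; the zero-point-corrected energy of a molecule is its electronic energy together with what its harmonic vibrations hold at absolute zero. In electronic energy the cyano member shows a reaction energy of -20.3 kcal/mol, the 4-fluorophenyl member one of -25.3 kcal/mol; the difference comes to 5.0 kcal/mol, and the lower value belongs to the 4-fluorophenyl member. For the reaction energy in the zero-point-corrected energy the calculation returns -19.2 kcal/mol for the cyano member and -23.9 kcal/mol for the 4-fluorophenyl member: the 4-fluorophenyl member is lower in reaction energy by 4.7 kcal/mol. The difference, the 4-fluorophenyl member's reaction energy less the cyano member's, is what a formal exchange would cost or give: the 4-fluorophenyl member's reaction forwards together with the cyano member's backwards. The cyano member's reaction energy shifts by +1.1 kcal/mol between electronic energy and the zero-point-corrected energy; the 4-fluorophenyl member's shifts by +1.4 kcal/mol; that takes the difference from -5.0 kcal/mol to -4.7 kcal/mol: a change of 0.3 kcal/mol. From 113 reactions of this class 123 pairs were formed and counted: by size, reaction energies shift by 1.0 kcal/mol in the median and differences change by 0.2 kcal/mol; eight in ten differences change by no more than 0.3 kcal/mol; ranking is possible in electronic energy for 88 pairs: in the zero-point-corrected energy the ranking comes out the same in 85, opposite in none, too close to call in 3; this pair is one of the pairs counted for the class. Looking ahead to the next pair of this class, the difference in electronic energy serves as the estimate in the zero-point-corrected energy, to within 0.3 kcal/mol eight times out of ten; the lower member stays the lower in 85 of 88 pairs that can be ranked; a difference changes by 0.2 kcal/mol in the median, a reaction energy on its own shifts by 1.0 kcal/mol: at least twice as much; what is measured is the change of the kind of energy, not the error of the harmonic treatment. Carried over unchanged, this pair's difference would be off by 0.3 kcal/mol, within the 0.3 kcal/mol allowed; the ranking is the same both times: the 4-fluorophenyl member lies lower in electronic energy and in the zero-point-corrected energy.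

How often such an estimate holds was counted on some computed cases of the class; for further cases it may hold less often.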